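The reaction `[Cl:6][C:4][Cl:8].[CH:2]#[CH:3]>>[Cl:6][C@@:4]1([Cl:8])[CH:2]=[CH:3]1` brings together two small molecules. In `[Cl:6][C:4][Cl:8]` the carbon C4 carries the two chlorine atoms Cl6 and Cl8 and nothing else, so it has only two drawn bonds. In `[CH:2]#[CH:3]` the carbons C2 and C3 are joined by a triple bond, and each bears one hydrogen; the two ends of the alkyne are alike as drawn. The product `[Cl:6][C:4]1([Cl:8])[CH:2]=[CH:3]1` is a three-membered ring. In it C4 keeps both chlorine atoms and is bonded to both alkyne carbons. Two bonds form: C4-C2 forms and C4-C3 forms. The bond C2-C3 is drawn triple on the reactant side and double in the ring.

From the structures alone a forecaster expected a single event with no intermediate. The forecaster reasoned that the divalent carbon would offer a filled lone pair and an empty orbital to the alkyne, and that the ring would close through one saddle point. The forecaster argued that the lone pairs of the chlorine atoms should feed the empty orbital on C4, and that this should stabilise the carbene and put a real barrier in the way of the addition. The forecaster thought that forming two sigma bonds at the price of one pi bond should release much energy, and that the saddle point should therefore come early. It reasoned that the carbene would lean toward one alkyne carbon with its empty orbital, so that one new bond would run ahead of the other; with two like ends, it guessed that the bond to C2 would be the one to change before the bond to C3.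

The path is now followed from the reactant end. Two conventions are needed: barriers are counted from the complex of the two partners; unless something else is named they are given in electronic energy, in the gas phase, at B3LYP-D3(BJ)/def2-SVP, and by bond order is meant the Wiberg bond order in the IAO basis. The place to look at the start is the pair of distances from C4 to the alkyne carbons: 2% into the stretch of the path in which the bonds change, the electronic energy at B3LYP-D3(BJ)/def2-SVP in the gas phase stands at 1.4 kcal/mol above the complex of the two partners; C4-C2 is 2.58 Å long (bond order 0.08), C4-C3 is 2.94 Å long (0.08). The next thing to find is the top of the energy profile and the state of the same two contacts there. The transition state lies at 28% of the stretch of the path in which the bonds change. At that place, 28% into the stretch of the path in which the bonds change, the electronic energy at B3LYP-D3(BJ)/def2-SVP in the gas phase stands at 4.1 kcal/mol above the complex of the two partners; C4-C2 is 2.11 Å long (bond order 0.33), C4-C3 is 2.64 Å long (0.28). The calculation finds a barrier in electronic energy above the complex of the two partners at B3LYP-D3(BJ)/def2-SVP in the gas phase that comes to 4.1 kcal/mol. A single-point energy on the same geometries yields a barrier in electronic energy above the complex of the two partners at ωB97M-V/def2-TZVP//B3LYP-D3(BJ)/def2-SVP in the gas phase that comes to 8.5 kcal/mol. As to the height, the blind forecast of 9.0 kcal/mol for the barrier in electronic energy above the complex of the two partners at B3LYP-D3(BJ)/def2-SVP in the gas phase lies 4.9 kcal/mol over the calculated value. On the place of the saddle point along the bond changes: the blind forecast that the transition state would be early holds: judged by how far the bond changes have come, the transition state is early. How do the two new bonds compare further along? C4-C2 is half changed at 38% of the stretch of the path in which the bonds change, and C4-C3 is half changed at 44% of that stretch. The blind forecast that C4-C2 would change before C4-C3 along the path has the numbers leaning in its favour: they put C4-C2 ahead, though not by enough on every measure for a firm call. Concerning the shape of the profile, the forecast that the path would run in one stage holds: the path runs in one stage.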